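What did the forecaster have in front of it? It had the structures, the bonds that change, the level and the medium. It had no number from the calculation. I start from the same place, with the step as drawn: `CCOC(=O)[C:1]#[N+:9][S-:6].FC(F)(F)[C:4]#[CH:7]>>CCOC(=O)[c:1]1[n:9][s:6][cH:7][c:4]1C(F)(F)F`.

The step drawn here, read from left to right, is a 1,3-dipolar cycloaddition of a nitrile sulfide to an alkyne.

Partner A is `CCOC(=O)[C:1]#[N+:9][S-:6]`, which bears C1, S6 and N9, and partner B is `[CH:7]#[C:4]C(F)(F)F`, which bears C4 and C7.

I read the labels now. C1 carries the ester group and sits in a triple bond to N9. N9 carries S6. As drawn, N9 has a formal plus charge and S6 a formal minus charge. In partner B, C4 carries the trifluoromethyl group and sits in a triple bond to C7. C7 carries the hydrogen. Two new bonds must form: C1-C4 and S6-C7. On the right, C1 is bonded to N9 and C4, and S6 is bonded to N9 and C7. The product holds a ring of five atoms. That much is plain from the drawing.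

Now the forecaster's reasoning, which I retell before touching any result. The forecaster reasoned that the highest occupied orbital of partner A should sit largely on S6. It expected S6 to be the nucleophilic end. It expected the ester group to make C1 the electrophilic end. In partner B, the trifluoromethyl group was expected to polarize the alkyne. The forecaster thought C7 should be the electrophilic site. To the forecaster, C4 should be a poor partner for C1. From this it concluded that S6-C7 should be noticeably shorter than C1-C4 at the transition state. The forecaster argued that large, diffuse sulfur should still make a long partial bond. It guessed a value for each of the two lengths.

Then the energy. The forecaster expected a strongly exothermic step starting from a high-energy dipole. It reasoned that two electron-poor partners would be a mismatch and would slow the addition somewhat. From that the forecaster inferred a figure for the barrier. The last question was the look of the saddle point. The forecaster pictured long forming bonds and, mistakenly, partners already pyramidalizing: linear sp carbons like theirs bend instead. It judged that the transition state would be central.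

I turn to the calculation, and I fix one convention before any energy: barriers are counted from the complex of the two partners; unless something else is named they are given in electronic energy, in the gas phase, at ωB97M-V/def2-TZVP//B3LYP-D3(BJ)/def2-SVP.

How high is the step? The calculation gives an 11.2 kcal/mol barrier in electronic energy above the complex of the two partners at ωB97M-V/def2-TZVP//B3LYP-D3(BJ)/def2-SVP in the gas phase. The blind forecast of 12.0 kcal/mol for the barrier in electronic energy above the complex of the two partners at ωB97M-V/def2-TZVP//B3LYP-D3(BJ)/def2-SVP in the gas phase lies 0.8 kcal/mol over the calculated value and counts as a hit.

And the whole step? Here I find a -91.2 kcal/mol reaction energy in electronic energy between the minima at the two ends of the path at ωB97M-V/def2-TZVP//B3LYP-D3(BJ)/def2-SVP in the gas phase.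

Which partner pays the greater price for the shape of the saddle point? The electronic distortion energy of partner A at B3LYP-D3(BJ)/def2-SVP in the gas phase, 10.6 kcal/mol, is larger than that of partner B, 8.4 kcal/mol. Next comes an electronic interaction energy of -17.3 kcal/mol between the two distorted partners at the transition state at B3LYP-D3(BJ)/def2-SVP in the gas phase.

On to the geometry. I take the carbon side of the new ring. The optimised structure has a C1-C4 distance of 2.37 Å at the transition state. The forecast of 2.45 Å for C1-C4 is 0.08 Å longer than the calculated value and counts as a hit.

Now the sulfur side. Here the same structure has an S6-C7 distance of 2.70 Å. The forecast of 2.25 Å for S6-C7 is 0.45 Å shorter than the calculated value. The guess that S6-C7 would be noticeably shorter than C1-C4 does not hold: it is the longer of the two.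

For scale, I set beside these a C1-C4 distance of 1.44 Å at the product end of the path and an S6-C7 distance of 1.72 Å.

How far have the bonds come? I need one definition for that: by bond order is meant the Wiberg bond order in the IAO basis, by charge the IAO charge, at B3LYP-D3(BJ)/def2-SVP. The two new bonds show a C1-C4 bond order of 0.21 at the transition state and an S6-C7 bond order of 0.24. The two old triple bonds show a C1-N9 bond order of 2.20 and a C4-C7 bond order of 2.61.

I convert that into progress. C1-C4 has covered 17% of the way to its product bond order. S6-C7 has covered 19% of the way to its product bond order. The two forming bonds have made 18% of their change in bond order on average. S6-C7 and C1-C4 are about equally far along at the transition state.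

As for the course of the path, along the path the bonds change in one stage.

One item remains, the place of the saddle point on that path: the blind forecast that the transition state would be central does not hold: the saddle point is early.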